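At the reactant end of the path, every bond is as drawn on the left of this scheme: `CC/[C:9](C)=[S+:3]/[O-:8].c1coc([C:2]#[CH:1])n1>>CC[C@:9]1(C)[S:3][O:8][CH:1]=[C:2]1c1ncco1`. As drawn, from left to right, this step is a 1,3-dipolar cycloaddition of a sulfine (a thiocarbonyl oxide) to an alkyne.

A careful reader starts with what the drawing itself can vouch for. On the left stand two separate molecules. In the first, C9 carries a methyl group and an ethyl group and is double-bonded to S3, and S3 holds O8; the drawing puts a formal plus charge on S3 and a formal minus charge on O8. In the second, C1 is a terminal carbon with one hydrogen, triple-bonded to C2, and C2 carries a five-membered ring with one oxygen and one nitrogen. On the right stands one molecule with a new ring of five atoms: C9, S3, O8, C1 and C2, in that sequence around the ring. The formal charges are gone.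

Now the inventory of bonds. Two bonds must form: C9-C2 and O8-C1. C9-S3 drops to a single bond. C2-C1, drawn triple on the left, is drawn double on the right. S3 and O8 are joined on both sides of the scheme. To follow such changes a measure is needed: the bond orders are of Wiberg's kind, in the IAO basis.

The drawing of the two ends leaves several things open, and each one must be asked for separately. Where on the path does the saddle point lie? How high does it stand? Do the two new bonds change together or one after the other? What do the distances look like at the saddle point itself?

A height means nothing without its reference, and that comes next: the level is B3LYP-D3(BJ)/def2-SVP in the gas phase and the energies are given in electronic energy, unless something else is named; a barrier is counted from the complex of the two partners.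

The atoms to watch are the two pairs that end up bonded, C9 with C2 and O8 with C1. At the opening of the stretch, 1% into the stretch of the path in which the bonds change, the electronic energy at B3LYP-D3(BJ)/def2-SVP in the gas phase stands at 10.1 kcal/mol above the complex of the two partners; C9-C2 is 2.82 Å long (bond order 0.04), O8-C1 is 2.37 Å long (0.09).

One place on a path says nothing about another, and the saddle point has to be located for itself. The transition state comes at 36% of the stretch of the path in which the bonds change. How high does it stand, and at which levels? For the climb the calculation has a barrier of 19.4 kcal/mol in electronic energy above the complex of the two partners at B3LYP-D3(BJ)/def2-SVP in the gas phase, and beside that stands a barrier of 26.7 kcal/mol in electronic energy above the complex of the two partners at ωB97M-V/def2-TZVP//B3LYP-D3(BJ)/def2-SVP in the gas phase. And what is its place when progress is measured in bonds rather than in energy? Judged by how far the bond changes have come, the transition state is early.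

Next comes the question about the two new bonds, taken one at a time. C9-C2 is half changed at 55% of the stretch of the path in which the bonds change, and O8-C1 is half changed at 45% of that stretch. Is there any break in the course of the change? Along the path the bonds change in one stage.

That leaves the saddle point itself, and the two pairs of atoms watched so far are again the thing to inspect there. 36% into the stretch of the path in which the bonds change, the electronic energy at B3LYP-D3(BJ)/def2-SVP in the gas phase stands at 19.4 kcal/mol above the complex of the two partners; C9-C2 is 2.47 Å long (bond order 0.24), O8-C1 is 1.92 Å long (0.42). The point at 36% of that stretch is not the path's end: its energy stands 76.7 kcal/mol above the minimum at the product end of the path. The path as a whole has a reaction energy in electronic energy between the minima at the two ends of the path at B3LYP-D3(BJ)/def2-SVP in the gas phase that comes to -57.3 kcal/mol. A basis as small as def2-SVP describes oxidised sulfur poorly. With the geometries unchanged, a better level, ωB97M-V/def2-TZVP, gives this step a reaction energy of -48.7 kcal/mol.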